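`C/[N+:8]([O-:7])=[CH:5]/C1CC1.COC(=O)[C:6]#[N:3]`

Let us start with what hangs on the reacting atoms, and take the left molecule. C5 carries a hydrogen and a cyclopropyl group and is double-bonded to N8. N8 carries a methyl group and O7, with a formal positive charge on N8 and a formal negative charge on O7. In the second molecule, C6 carries a methyl ester group and is triple-bonded to N3.

Here is the reaction as we draw it: `C/[N+:8]([O-:7])=[CH:5]/C1CC1.COC(=O)[C:6]#[N:3]>>COC(=O)[C:6]1=[N:3][C@@H:5](C2CC2)[N:8](C)[O:7]1`.

As drawn, from left to right, this step is a 1,3-dipolar cycloaddition of a nitrone to a cyano group.

Two bonds form, C5-N3 and O7-C6. C5-N8 drops to a single bond, and C6-N3 drops to a double bond. The product carries a five-membered ring. The ester group stays on C6, the cyclopropyl group stays on C5, and the methyl group stays on N8. In the product, neither N8 nor O7 bears a formal charge.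

Between these two ends lies one saddle point, and we want its height. That sounds like a request for one number, yet one saddle point can be quoted as several numbers, all of them correct. So we put two questions on the board. From which starting point do we count? And what becomes of the number when the geometries stay put and the energy is taken at other levels?

Here the level is ωB97M-V/def2-TZVP//B3LYP-D3(BJ)/def2-SVP in the gas phase, energies are told in electronic energy and a barrier is measured from the separated molecules, save where something else is named.

On this count, the calculation gives the step a barrier of 7.7 kcal/mol at ωB97M-V/def2-TZVP//B3LYP-D3(BJ)/def2-SVP in the gas phase, in electronic energy, above the separated molecules.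

Now for the starting point. The two molecules can also sit in a complex, the minimum at the reactant end of the path. Counting from that minimum, we write down a barrier of 18.5 kcal/mol at ωB97M-V/def2-TZVP//B3LYP-D3(BJ)/def2-SVP in the gas phase, in electronic energy, above the complex of the two partners.

How far apart do the two zeros lie on the level of the geometries?

Counted from the complex of the two partners the barrier in electronic energy at B3LYP-D3(BJ)/def2-SVP in the gas phase is 13.5 kcal/mol higher than counted from the separated molecules.

The depth of the complex is no sharp number here: in a double-zeta basis close partners borrow each other's basis functions, and that lowers both the complex and the transition state by a few kcal/mol against the separated molecules.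

Let us put the zero back at the separated molecules and leave it there. Now we turn to the second question on the board, and only the method behind the energy changes.

With the saddle point and the minima on both sides kept as optimised at B3LYP-D3(BJ)/def2-SVP, the barrier in electronic energy above the separated molecules in the gas phase comes to 5.7 kcal/mol at B3LYP-D3(BJ)/def2-SVP, 5.0 kcal/mol at B3LYP-D3(BJ)/6-31G(d), 3.4 kcal/mol at PBE0-D3(BJ)/def2-SVP, 7.0 kcal/mol at ωB97X-D/def2-SVP and 7.7 kcal/mol at ωB97M-V/def2-TZVP.

We can also set each neighbour against the level of the geometry, one at a time.

For the first of them, from B3LYP-D3(BJ)/def2-SVP to B3LYP-D3(BJ)/6-31G(d)//B3LYP-D3(BJ)/def2-SVP the barrier, counted from the separated molecules, moves by 0.7 kcal/mol: the two values count as about the same; both barriers are in electronic energy in the gas phase.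

For the second, from B3LYP-D3(BJ)/def2-SVP to PBE0-D3(BJ)/def2-SVP//B3LYP-D3(BJ)/def2-SVP the barrier, counted from the separated molecules, falls by 2.3 kcal/mol; both barriers are in electronic energy in the gas phase.

For the third, from B3LYP-D3(BJ)/def2-SVP to ωB97X-D/def2-SVP//B3LYP-D3(BJ)/def2-SVP the barrier, counted from the separated molecules, rises by 1.3 kcal/mol; both barriers are in electronic energy in the gas phase.

Where does the step lead, once the ring is closed?

The step has a -18.1 kcal/mol reaction energy at ωB97M-V/def2-TZVP//B3LYP-D3(BJ)/def2-SVP in the gas phase, in electronic energy, between the minima at the two ends of the path.

The same path also carries a -13.5 kcal/mol reaction energy at B3LYP-D3(BJ)/def2-SVP in the gas phase, in electronic energy, between the minima at the two ends of the path.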